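Which bonds are made and broken in `CC(=O)O/[CH:7]=[CH:1]/[CH:9]=[CH2:5].C[N:8]=[O:6]>>CC(=O)O[C@H:7]1[CH:1]=[CH:9][CH2:5][N:8](C)[O:6]1`, and what barrier does this step have in two kinds of calculation? As drawn, from left to right, this step is a hetero-Diels-Alder reaction of a diene with a heterodienophile.

C5-N8 forms and C7-O6 forms; these are the two new bonds, and no bond breaks outright. The drawn double bonds change as well. C5-C9 drops to a single bond. C1-C7 drops to a single bond. N8-O6 drops to a single bond. C9-C1 rises to a double bond.

The diene `[CH2:5]=[CH:9]/[CH:1]=[CH:7]/OC(C)=O` is a chain of four carbon atoms in the order C7, C1, C9, C5. C5 is its methylene end, with two hydrogens and no substituent. C7 is its opposite end, with one hydrogen and the acetoxy group, which is bound to C7 through an oxygen atom. C1 and C9, the inner carbons, carry one hydrogen each. The heterodienophile `C[N:8]=[O:6]` is nitrosomethane: N8 carries a methyl group and is doubly bonded to O6, and O6 carries no further group. The two ends of the diene meet different atoms: the unsubstituted end C5 meets the nitrogen, and the end with the acetoxy group, C7, meets the oxygen. At the saddle point the reacting atoms form a ring of six atoms, and the shape is exo.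

The product `CC(=O)O[C@H:7]1[CH:1]=[CH:9][CH2:5][N:8](C)[O:6]1` has a new ring of six atoms, closed through nitrogen and oxygen. C7 now bears two oxygen atoms, O6 and that of the acetoxy group, and is drawn as a stereocentre. N8 now bears the methyl group, C5 and O6, and C5 is a ring methylene.

Barriers from the separated molecules, in electronic energy, in the gas phase, on geometries optimised at B3LYP-D3(BJ)/def2-SVP. +0.3 kcal/mol: by so much this step's barrier moves from M06-2X/def2-TZVP, 17.9 kcal/mol, to ωB97M-V/def2-TZVP, 18.2 kcal/mol. For that change the class's median is -0.2 kcal/mol over 638 steps computed alike; eight of ten lie between -1.2 kcal/mol and +0.8 kcal/mol; this step lies inside that span. A small median move, -0.2 kcal/mol: on a next step of this class computed alike allow for 1.0 kcal/mol around the barrier at M06-2X/def2-TZVP with the median added: so near the sum came to the barrier at ωB97M-V/def2-TZVP in eight of ten or more of these steps. On this step itself 17.9 kcal/mol with the median added gives 17.7 kcal/mol, 0.5 kcal/mol from the 18.2 kcal/mol at ωB97M-V/def2-TZVP: within that allowance.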